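What the forecaster could see was the drawn reaction and the list of bonds that change; it saw no energy, no length and no bond order from any calculation. The reaction as drawn is `CCS[C@:6](C)([N@H+:4](C[C@H]1COc2ccccc2O1)[C@@H]1CC[C@@H](Oc2ccccc2)[C@@H]1O)[O-:7].[nH:8]1[c:2](cccc1)=[O:10]>>c1ccccc1O[C@H]1[C@H](O)[C@@H](CC1)[N:4](C[C@@H]1Oc2ccccc2OC1)[C@@:6]([OH:7])(C)SCC.[OH:10][c:2]1cccc[n:8]1`. On the left, C6 carries a sulfur atom bearing an ethyl group, a methyl group, the formally negative oxygen O7 and the formally positive nitrogen N4. N4 bears H4. The pyridone bears H8 on its ring nitrogen N8 and has the carbonyl oxygen O10 on C2. In the products, O7-H8 and H4-O10 have formed, while N4-H4 and N8-H8 have broken.

The change drawn is a proton relay via 2-pyridone that turns a zwitterionic tetrahedral adduct into the neutral form.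

The forecaster pictured the pyridone bridging the two charged ends, with O10 accepting H4 and N8 giving H8 to O7. It reasoned that a charge-separated adduct in the gas phase would be high in energy. It argued that removing the charge separation would give a large driving force, and that the cost of moving to what it mistook for the less favoured tautomer would offset this only in part (in the gas phase, the free hydroxypyridine is in fact slightly more stable than the pyridone). It thought that the reactant minimum would survive only through tight contacts and some heavy-atom reorganisation. It concluded that the barrier should be low.

For the lengths, the forecaster judged the alkoxide to be the driving end of the relay. It reasoned that H8 should move first, and that H8 should be shared with a bias towards O7 in the transition state. It argued that O10 should become a strong base only once N8 had given up H8. H4 should therefore sit mostly on N4 at the saddle point, with a short contact to O10.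

The calculation comes next, and energies need a footing. The neural network potential OrbMol v2 provided the geometries and energies. For the energies, the scale is gas-phase electronic energy, from the minimum at the start of the path; in that minimum the molecules form a single complex. The step as a whole comes out at a -4.6 kcal/mol reaction energy between the minima at either end, the products staying together as one complex. How high is the saddle point? The computation shows a barrier of 3.9 kcal/mol. The blind guess of 2.5 kcal/mol for the barrier lay 1.4 kcal/mol too low. Only one starting arrangement and conformer of the partners was followed.

What remains are the four bonds to hydrogen and their surroundings. GFN2-xTB yielded the bond orders, of Wiberg's kind. The bonds that break come up for inspection here, and the reactants have N4-H4 of length 1.04 Å at the reactant end of the path and N8-H8 measuring 1.05 Å at the path's start. At the saddle point, N8-H8 in the transition structure, 1.34 Å, is longer than N4-H4, 1.10 Å. The corresponding values on the bond-order scale are a bond order of 0.69 for N4-H4 at the saddle point and a bond order of 0.38 for N8-H8. Around C6 and in the pyridone ring, the same structure has a bond order of 1.16 for C6-O7, a bond order of 0.83 for N4-C6 and a bond order of 1.39 for O10-C2. The two bonds that form carry a bond order of 0.49 for O7-H8 and a bond order of 0.19 for H4-O10.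

Their lengths close the account. On the side of the alkoxide oxygen, the optimised structure has O7-H8 measuring 1.16 Å at the saddle, set beside O7-H8 at 0.99 Å at the path's product end. The blind guess of 1.15 Å for O7-H8 in the transition state was 0.01 Å too short. On the side of the pyridone oxygen, the computed geometry has H4-O10 of length 1.50 Å at the saddle point, set beside an H4-O10 length of 0.99 Å at the path's end. The blind guess of 1.50 Å for H4-O10 in the transition state turned out right to the printed digit. The potential imitates ωB97M-V/def2-TZVPD. A fit to DFT on related steps lowered the energy of the saddle point by three tenths of a kcal/mol. Electronic energies contain no zero-point energy, and a hydrogen moves in this step.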